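`C[C:8](C)=[C:9](O)/[N:1]=[CH:7]\C`

Student: How much does the barrier of this ring closure depend on the level at which I quote it?

Tutor: Begin with the bonds. C8-C7 forms. C9-C8 drops to a single bond, C9-N1 rises to a double bond, and C7-N1 drops to a single bond. You can read all of this off the labelled reaction, `C[C:8](C)=[C:9](O)/[N:1]=[CH:7]\C>>C[C:8]1(C)[C:9](O)=[N:1][CH:7]1C`. The open chain `C/[CH:7]=[N:1]\[C:9](O)=[C:8](C)C` carries two methyl groups on C8, a hydroxyl group on C9 and one methyl group on C7. N1 links C9 to C7, so joining C8 to C7 closes a ring, and the product is `C[CH:7]1[N:1]=[C:9](O)[C:8]1(C)C`. At the saddle point the reacting atoms C8, C9, N1 and C7 form a ring of four atoms.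

Now to the way the energies were obtained. The saddle point and the minima on both sides of it were optimised at B3LYP-D3(BJ)/def2-SVP in the gas phase. Every other level is a single point on those same structures. A convention comes before any energy: unless something else is named, an energy here is an electronic energy at B3LYP-D3(BJ)/def2-SVP in the gas phase, and a barrier is counted from the minimum at the reactant end of the path.

Three questions are open. What does the dispersion term do to the barrier of this closure? What does the change to the other named level do to it? And how high is the barrier at each level?

Take the shifts before the barriers themselves. For the dispersion term, the calculation finds that at B3LYP-D3(BJ)/def2-SVP, in electronic energy, the D3(BJ) dispersion term moves the barrier, counted from the minimum at the reactant end of the path, by 0.2 kcal/mol, which counts as about the same. For the second change of level, in electronic energy in the gas phase, the change from B3LYP-D3(BJ)/def2-SVP to M06-2X/def2-TZVP//B3LYP-D3(BJ)/def2-SVP raises the barrier, counted from the minimum at the reactant end of the path, by 2.7 kcal/mol.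

With the shifts in hand, you can set the barriers of this one saddle point side by side, in the same order of levels. In the calculation, keeping the structures of the saddle point and of the minima on both sides as B3LYP-D3(BJ)/def2-SVP gave them, the barrier in electronic energy above the minimum at the reactant end of the path in the gas phase is 39.2 kcal/mol at B3LYP-D3(BJ)/def2-SVP, 39.4 kcal/mol at B3LYP/def2-SVP and 41.8 kcal/mol at M06-2X/def2-TZVP.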